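Notes to self: one saddle point, several barriers. Start with what is drawn: `CCOc1cc[n:1]cc1.COC(=O)[CH2:8][Cl:4]>>CCOc1cc[n+:1]([CH2:8]C(=O)OC)cc1.[Cl-:4]`. On the left stands a six-membered ring with one nitrogen and an ethoxy group. N1 is that ring nitrogen. It bears no substituent, its two neighbours are ring carbons, and the ethoxy oxygen is attached to the ring carbon para to N1. The other molecule is a methyl ester. C8 is its methylene carbon, bonded to Cl4 on one side and to the carbonyl carbon of the ester group on the other, with two hydrogens besides. On the right, N1 is bonded to two ring carbons and to C8, and it carries a positive formal charge. Cl4 stands alone as the chloride anion. Two bonds change: N1-C8 forms and C8-Cl4 breaks, in the same step. The step drawn here, read from left to right, is a Menshutkin-type alkylation of an azine at nitrogen by an alkyl halide.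

What is open? How high is the barrier? Where does the count begin, and how far does the answer move with that choice? How far does it move with the level of theory on unchanged geometries? And where does the step end?

For the energies, what follows is electronic energy at ωB97M-V/def2-TZVP on geometries from B3LYP-D3(BJ)/ma-def2-SVP (with p functions on hydrogen) in a conductor-like polarizable continuum model of acetonitrile wherever nothing else is named, with each barrier counted from the separated molecules; the geometries were optimised in that medium too. This step has a 16.3 kcal/mol barrier in electronic energy above the separated molecules at ωB97M-V/def2-TZVP//B3LYP-D3(BJ)/ma-def2-SVP (with p functions on hydrogen) in a conductor-like polarizable continuum model of acetonitrile.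

That count begins with the two molecules apart. The two partners also form a complex at the reactant end of the path, and this minimum is a starting point of its own. The same saddle point then carries a 19.0 kcal/mol barrier in electronic energy above the complex of the two partners at ωB97M-V/def2-TZVP//B3LYP-D3(BJ)/ma-def2-SVP (with p functions on hydrogen) in a conductor-like polarizable continuum model of acetonitrile. How far apart do the two starting points lie where the geometries were made? Counted from the complex of the two partners the barrier in electronic energy at B3LYP-D3(BJ)/ma-def2-SVP (with p functions on hydrogen) in a conductor-like polarizable continuum model of acetonitrile is 3.8 kcal/mol higher than counted from the separated molecules. The depth of the complex is no sharp number here: in a double-zeta basis close partners borrow each other's basis functions, and that lowers both the complex and the transition state by a few kcal/mol against the separated molecules.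

Now the level of theory, with the structures held fixed. Across the five levels, keeping the structures of the saddle point and of the minima on both sides as B3LYP-D3(BJ)/ma-def2-SVP (with p functions on hydrogen) gave them, the barrier in electronic energy above the separated molecules in a conductor-like polarizable continuum model of acetonitrile is 8.3 kcal/mol at B3LYP-D3(BJ)/ma-def2-SVP (with p functions on hydrogen), 10.6 kcal/mol at B3LYP-D3(BJ)/def2-TZVP, 13.9 kcal/mol at PBE0-D3(BJ)/def2-TZVP, 16.7 kcal/mol at ωB97X-D/def2-TZVP and 16.3 kcal/mol at ωB97M-V/def2-TZVP.

Last question: where does the step lead, once N1-C8 stands and Cl4 has gone? The step has a -18.0 kcal/mol reaction energy in electronic energy between the minima at the two ends of the path at ωB97M-V/def2-TZVP//B3LYP-D3(BJ)/ma-def2-SVP (with p functions on hydrogen) in a conductor-like polarizable continuum model of acetonitrile. It also shows a -25.9 kcal/mol reaction energy in electronic energy between the minima at the two ends of the path at B3LYP-D3(BJ)/ma-def2-SVP (with p functions on hydrogen) in a conductor-like polarizable continuum model of acetonitrile.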